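`Cl[C:9]1=[CH:7][CH:6]=[CH:5]C1.c1coc([CH:4]=[O:2])n1`

One spot changes in this set: the group on C9 of a five-membered diene ring. Four groups are tried there: chloro, methoxy, methoxycarbonyl and ethyl. The partner stays the same throughout, the aldehyde `[O:2]=[CH:4]c1ncco1`, and its carbonyl carbon C4 and oxygen O2 are the atoms that react. The chloro case, drawn with its labels, runs `Cl[C:9]1=[CH:7][CH:6]=[CH:5]C1.c1coc([CH:4]=[O:2])n1>>Cl[C@@:9]12C[C@@H:5]([CH:6]=[CH:7]1)[O:2][C@H:4]2c1ncco1`. The dienes of the others are `COC1=CC=CC1` for methoxy, `COC(=O)C1=CC=CC1` for methoxycarbonyl and `CCC1=CC=CC1` for ethyl.

Every member makes the same two new bonds in the same step: C9-C4 forms at one end of the diene and C5-O2 forms at the other. At the transition state the reacting atoms form a ring of six atoms: C9, C7, C6, C5, O2 and C4. Going to the drawn product, C7-C6 rises to a double bond, while C9-C7, C6-C5 and C4-O2 each drop to a single bond. The methylene carbon of the diene ring, bonded to both C9 and C5 from the start, becomes a one-carbon bridge in the product.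

The varied group sits directly on a reacting atom: C9 is the carbon that takes the new bond to C4. As drawn, the four members fall into two pairs by the atom bonded to C9. In the chloro and methoxy members that atom is a chlorine and an oxygen. In the methoxycarbonyl and ethyl members it is a carbon, a carbonyl carbon in the first and a methylene carbon in the second.

How high is the barrier for each group, and which other quantity changes along with it from member to member? Here the level is ωB97M-V/def2-TZVP//B3LYP-D3(BJ)/def2-SVP in the gas phase, energies are told in electronic energy and a barrier is measured from the separated molecules, save where something else is named. In rising order of the barrier in electronic energy above the separated molecules at ωB97M-V/def2-TZVP//B3LYP-D3(BJ)/def2-SVP in the gas phase: the ethyl member, 15.4 kcal/mol; the methoxycarbonyl member, 16.9 kcal/mol, and the chloro member, 17.4 kcal/mol, about the same; the methoxy member, 18.5 kcal/mol. Between those barriers lies a range of 3.1 kcal/mol between the lowest and the highest value of the barrier in electronic energy above the separated molecules at ωB97M-V/def2-TZVP//B3LYP-D3(BJ)/def2-SVP in the gas phase in the series.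

Start with the reaction energy. In rising order of the reaction energy in electronic energy between the separate, relaxed molecules of the two sides at ωB97M-V/def2-TZVP//B3LYP-D3(BJ)/def2-SVP in the gas phase: the ethyl member, -13.4 kcal/mol, and the chloro member, -12.4 kcal/mol, about the same; the methoxycarbonyl member, -9.6 kcal/mol; the methoxy member, -8.0 kcal/mol. Does the reaction energy go along with the barrier here? Among the four members, in every pair that differs in both, the lower barrier in electronic energy above the separated molecules at ωB97M-V/def2-TZVP//B3LYP-D3(BJ)/def2-SVP in the gas phase goes with the lower reaction energy between the separate, relaxed molecules of the two sides; in one further pair the barrier differs though the reaction energy does not.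

Next comes the geometry at the transition state, and the new bond at the diene end that does not carry the group. In rising order of the length of C5-O2 at the transition state: the methoxycarbonyl member, 1.83 Å, and the methoxy member, 1.85 Å, about the same; the chloro member, 1.93 Å, and the ethyl member, 1.95 Å, about the same. Does the C5-O2 distance at the transition state go along with the barrier? Among the four members, in every pair that differs in both, the lower barrier in electronic energy above the separated molecules at ωB97M-V/def2-TZVP//B3LYP-D3(BJ)/def2-SVP in the gas phase goes with the longer C5-O2 distance at the transition state; in two further pairs the barrier differs though that distance does not.

How far has each new bond come at the transition state? By bond order is meant the Wiberg bond order in the IAO basis, by charge the IAO charge, at B3LYP-D3(BJ)/def2-SVP. In rising order of the share of its change in bond order that C5-O2 has made at the transition state: the ethyl member, 46%, and the chloro member, 47%, about the same; the methoxy member, 54%, and the methoxycarbonyl member, 55%, about the same. For the other new bond, C9-C4 stands at 49% of its change in bond order at the transition state of the chloro member, and C9-C4 stands at 47% of its change in bond order at the transition state of the methoxy member. In the remaining pair, C9-C4 stands at 46% of its change in bond order at the transition state of the methoxycarbonyl member, and C9-C4 stands at 51% of its change in bond order at the transition state of the ethyl member. The chloro member has one fact of its own: C9-C4 and C5-O2 are about equally far along at the transition state of the chloro member.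

The group sits on C9, and the charge on that atom is the next thing to look at. In rising order of the charge on C9 at the transition state: the methoxycarbonyl member, -0.05 e; the chloro member, -0.02 e; the ethyl member, 0.03 e; the methoxy member, 0.21 e. Does the charge on C9 go along with the barrier? Among the four members, in three of the five pairs that differ in both, the lower barrier in electronic energy above the separated molecules at ωB97M-V/def2-TZVP//B3LYP-D3(BJ)/def2-SVP in the gas phase goes with the more negative charge on C9 at the transition state, in the other two with the more positive: the two do not go one way together.

Where along the path does the saddle point lie in each case? The transition state is central in all four members.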